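In `O=[S@@:3](c1ccc(F)cc1)[O:6][CH2:9][CH:5]=[CH2:8]>>O=[S@:3](c1ccc(F)cc1)([CH2:8][CH:5]=[CH2:9])=[O:6]` the bond to make is C8-S3 and the bond to break is C9-O6. The step drawn here, read from left to right, is a [2,3] rearrangement of an allyl sulfinate to an allyl sulfone. The starting material is an ester of a sulfinic acid with an allyl group on oxygen. S3 carries three groups as drawn: a doubly bonded oxygen with no label, a benzene ring with fluorine para to sulfur, and O6 by a single bond. O6 links S3 to C9, a methylene carbon. C9 is joined to C5, a carbon bearing one hydrogen, and C5 is doubly bonded to C8, the terminal methylene of the allyl chain. Sulfur has to reach the end of the chain opposite the one that holds oxygen. At the saddle point S3, O6, C9, C5 and C8 form a ring of five atoms. In the product, C8 is the methylene on sulfur, O6-S3 rises to a double bond, C8-C5 drops to a single bond, and C5-C9 rises to a double bond, which leaves C9 as the new terminal methylene. On geometries from B3LYP-D3(BJ)/def2-SVP throughout: electronic energies in the gas phase, with barriers from the reactant at its lowest located minimum. 36.3 kcal/mol at B3LYP-D3(BJ)/def2-SVP, 29.8 kcal/mol at B3LYP-D3(BJ)/def2-TZVP: this step's barrier moves by -6.5 kcal/mol between the two. Eight of ten of the 38 steps of its class computed alike show a move between -7.8 kcal/mol and -6.3 kcal/mol, with a median of -7.2 kcal/mol: this step lies inside that span. For a next step of this class computed alike: add the class's median to the barrier at B3LYP-D3(BJ)/def2-SVP and allow for 0.9 kcal/mol: in eight of ten or more of these steps the sum lay that near the barrier at B3LYP-D3(BJ)/def2-TZVP. This step's own barriers, 36.3 kcal/mol at B3LYP-D3(BJ)/def2-SVP and 29.8 kcal/mol at B3LYP-D3(BJ)/def2-TZVP, differ by 6.5 kcal/mol; adding the median gives 29.1 kcal/mol and leaves 0.7 kcal/mol: within the allowance. This step does not belong to the 38 steps counted.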